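`Fc1cccc(-c2cc[n:9]cc2)c1.[CH2:4]1[O:1][O:3]1`

Let us begin with what the drawing gives us. On one side of the board stands a pyridine, with a fluorophenyl ring on the carbon opposite the nitrogen and the fluorine meta to the link between the two rings. On the other side stands a three-membered ring of one carbon and two oxygens. The pyridine nitrogen is N9, and it has two ring carbons as its neighbours. C4 is a methylene carbon bonded to O1 and O3, and O1 is bonded to O3. We write the whole step out: `Fc1cccc(-c2cc[n:9]cc2)c1.[CH2:4]1[O:1][O:3]1>>Fc1cccc(-c2cc[n+:9]([O-:1])cc2)c1.[CH2:4]=[O:3]`. As drawn, from left to right, this step is an oxidation of a pyridine at nitrogen to its N-oxide by a dioxirane. Reading the two sides against each other, N9-O1 forms, O1-O3 breaks, O1-C4 breaks, and O3-C4 rises to a double bond.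

From these structures one would expect N9 to attack O1 with O3 as the leaving end. Working blind from the drawing, the forecaster reasoned that the feeble oxygen-oxygen bond would make the ring a willing oxygen donor, and that the transfer should come easily. The forecaster expected O1-O3 to change before N9-O1 because that bond should be the weakest link. The forecaster judged that the transition state would be early because the step should be strongly downhill. It pictured a path in two stages, with oxygen transfer and then collapse of the remaining fragment to formaldehyde.

Now we bring in the calculation. Unless the sentence names something else, read every energy as electronic energy at B3LYP-D3(BJ)/def2-SVP in the gas phase and every barrier as measured from the complex of the two partners. Bond orders are Wiberg bond orders in the IAO basis. Let us put O1 in the middle of the board, with N9, O3 and C4 around it. 26% into the stretch of the path in which the bonds change, the electronic energy at B3LYP-D3(BJ)/def2-SVP in the gas phase stands at 14.1 kcal/mol above the complex of the two partners; N9-O1 is 1.95 Å long (bond order 0.29), O1-O3 is 1.77 Å long (0.65), O1-C4 is 1.39 Å long (0.93).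

Where does the transition state lie? The transition state is reached at 42% of the stretch of the path in which the bonds change. How high does the energy stand there? The calculation gives a barrier that comes to 25.3 kcal/mol in electronic energy above the complex of the two partners at ωB97M-V/def2-TZVP//B3LYP-D3(BJ)/def2-SVP in the gas phase. Our board carries, right beside it, a barrier that comes to 16.6 kcal/mol in electronic energy above the complex of the two partners at B3LYP-D3(BJ)/def2-SVP in the gas phase. The blind forecast of 12.0 kcal/mol for the barrier in electronic energy above the complex of the two partners at B3LYP-D3(BJ)/def2-SVP in the gas phase was 4.6 kcal/mol too low.

How far have the bonds gone at that saddle point? The blind forecast that the transition state would be early holds: the three forming and breaking bonds have made 36% of their change in bond order at the transition state, on average: by that measure (under 40% early, over 60% late) it is early; where it lies on the way, in per cent of the stretch, is another measure.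

Do the bonds change together or one after the other? Along the path O1-O3 changes before O1-C4. Now the pair O1-O3 and N9-O1. The blind forecast that O1-O3 would change before N9-O1 along the path has the numbers leaning its way: the bond orders early on the path put O1-O3 ahead, though the lead is not wide enough on every measure for a firm call. The forecast that the path would run in two stages does not hold: along the path the bonds change in one stage.

We return to O1 and its three neighbours on the board. 99% into the stretch of the path in which the bonds change, the electronic energy at B3LYP-D3(BJ)/def2-SVP in the gas phase stands at 25.6 kcal/mol below the complex of the two partners; N9-O1 is 1.27 Å long (bond order 1.25), O1-O3 is 2.54 Å long (0.05), O1-C4 is 2.08 Å long (0.15). The path goes on beyond the point at 99% of that stretch: the energy there is still 10.8 kcal/mol above the minimum at the product end of the path. The step as a whole comes with a reaction energy of -36.4 kcal/mol in electronic energy between the minima at the two ends of the path at B3LYP-D3(BJ)/def2-SVP in the gas phase. B3LYP-D3(BJ)/def2-SVP puts this step's reaction energy too low: on the same geometries ωB97M-V/def2-TZVP gives -28.6 kcal/mol.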